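In `COC(=O)[N-:2]/[N+:4](C)=[N:9]/C.[CH2:7]=[CH2:8]>>COC(=O)[N:2]1[N:4](C)[N:9](C)[CH2:7][CH2:8]1` the bonds to make are N9-C7 and N2-C8, and the bonds to give up are the drawn double bonds at N9-N4 and C7-C8. N9-N4 drops to a single bond, and C7-C8 drops to a single bond. N4-N2 is drawn single on both sides of the arrow, so the drawing shows no change there, and no bond on the drawing breaks outright.

Now look at what goes into the flask. One reactant is a chain of three nitrogens, N2, N4 and N9. N2 carries the methyl ester group through its carbonyl carbon and bears the formal minus charge. N4, in the middle, carries a methyl group and bears the formal plus charge. N9 carries a methyl group and is joined to N4 by the drawn double bond. The molecule is neutral overall, with its two formal charges on neighbouring atoms. The other reactant is ethene, with C7 and C8 carrying nothing but hydrogen.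

As a synthetic chemist I read this as a ring-forming addition: the two ends of the nitrogen chain, N2 and N9, each take one carbon of ethene. Nothing leaves, and every atom on the left of the arrow turns up on the right, so there is no by-product to deal with. The ring of the product has five atoms, three nitrogens in a row and two methylene carbons. Each ring nitrogen keeps its substituent: the ester group on N2, a methyl group on N4 and a methyl group on N9. The product carries no formal charge, and its one remaining double bond is the carbonyl of the ester group, which the drawing leaves untouched. Both new bonds belong to the same step, and at the saddle point of that step the reacting atoms N2, N4, N9, C7 and C8 form a ring of five atoms. How high is the barrier to get there?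

Each number in a solvent rests on single points at the gas-phase geometries, in electronic energy at B3LYP-D3(BJ)/def2-SVP, and is set against the gas phase; the barrier is counted from the complex of the two partners; up to 0.5 kcal/mol counts as about the same. For this addition the calculation gives a barrier of 11.7 kcal/mol in the gas phase. Acetonitrile raises the barrier by 0.6 kcal/mol in the conductor-like model and raises it by 0.3 kcal/mol in SMD: the second counts as about the same as in the gas phase. Toluene raises the barrier by 0.3 kcal/mol in the conductor-like model and lowers it by 0.4 kcal/mol in SMD: both count as about the same as in the gas phase. Between the two solvents in the conductor-like model the barrier differs by 0.3 kcal/mol, which counts as about the same. The charges are IAO charges. The labelled atoms are the chain nitrogens N2, N4 and N9 and the ethene carbons C7 and C8: N9-C7 and N2-C8 form, N9-N4 and C7-C8 drop to single bonds, and N4-N2 stands single as drawn on both sides. The labelled atoms bear 0.31 e less charge, whatever its sign, at the transition state than at the reactant end of the path. Take 100 steps computed alike whose labelled atoms bear over 0.10 e less charge, signs aside, at the transition state: acetonitrile in the conductor-like model lowers the barrier in 31 of them, leaves it about the same in 36 and raises it in 33; this step is among the 33 with the higher barrier; in SMD acetonitrile leaves this step's barrier about the same.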